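`C[C:8](C[C:9](=O)[OH:3])=[C:1](N)N`

Two amino groups stand on C1, and a methyl group and a methylene link to C9 stand on C8, in the reaction as drawn: `C[C:8](C[C:9](=O)[OH:3])=[C:1](N)N>>C[C@:8]1([C:1](N)(N)[OH:3])C[C:9]1=O`. Sorted by what happens to the bonds, this step stands with steps that start from one molecule, from a public data set, recomputed alike, in which likewise a carbon-carbon bond forms, a carbon-oxygen bond forms, a carbon-oxygen bond breaks and a carbon-carbon double bond becomes a single bond. Membership goes by the changing bonds and by which of them share an atom, not by what else the molecule bears; the largest member has 10 non-hydrogen atoms. The reactant is a single open-chain molecule, a carboxylic acid in which C9 bears a carbonyl oxygen and the hydroxyl oxygen O3, while a carbon-carbon double bond joins C1 to C8. Four bonds change, among these four atoms. The C9-O3 bond breaks, which takes the hydroxyl oxygen off the acid carbon. C1-O3 forms, which places that oxygen on the carbon with the two amino groups. C9-C8 forms, which joins the acid carbon directly to C8 across the methylene. C1-C8 drops to a single bond. At the saddle point the reacting atoms form a ring of four atoms. The product `C[C@:8]1([C:1](N)(N)[OH:3])C[C:9]1=O` has a new three-membered ring of C8, the methylene carbon and C9, in which C9 is a ketone carbon and C8 is a stereocentre as drawn; outside the ring, C1 now bears two amino groups, the hydroxyl group and C8. On geometries from B3LYP-D3(BJ)/def2-SVP throughout: electronic energies in the gas phase, with barriers from the minimum at the reactant end of the path. This step's barrier is 67.3 kcal/mol at B3LYP/def2-SVP and 66.6 kcal/mol at B3LYP-D3(BJ)/def2-SVP: it moves by -0.7 kcal/mol. That move has a median of -0.6 kcal/mol in its class (125 steps computed alike) and runs from -1.5 kcal/mol to +0.1 kcal/mol in eight of ten: this step lies inside that span. The class moves by -0.6 kcal/mol in the median, by less than its allowance; on a single step the median may help or not; the barrier at B3LYP-D3(BJ)/def2-SVP of a next step computed alike is estimated by its barrier at B3LYP/def2-SVP with the class's median added, give or take 0.9 kcal/mol: it held in eight of ten or more of these steps. Left as it stands, this step's 67.3 kcal/mol at B3LYP/def2-SVP lies 0.7 kcal/mol from its barrier at B3LYP-D3(BJ)/def2-SVP; adding the median gives 66.7 kcal/mol and leaves 0.1 kcal/mol: within the allowance. This step is one of the 125 steps counted.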